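`[BH3-:5][NH3+:7].CCOC(C)(C)[CH:2]=[O:6]>>[BH2:5][NH2:7].CCOC(C)(C)[CH2:2][OH:6]`

`[BH3-:5][NH3+:7].CC(C)(c1ccco1)[CH:2]=[O:6]>>[BH2:5][NH2:7].CC(C)(c1ccco1)[CH2:2][OH:6]`

The pair shown is made of two reactions of a single class: from left to right as drawn, a transfer of two hydrogens from an amine borane to a carbonyl group each time.

The single change between the two structures is one group: the ethoxy member carries an ethoxy group, joined through its oxygen, where the 2-furyl member carries a 2-furyl ring, five ring atoms with one oxygen among them, joined through the ring carbon next to that oxygen. The left-hand side of each reaction holds two molecules: the amine borane, with B5 bonded to N7, and an aldehyde, with its carbonyl group made up of C2 and O6. The right-hand side also holds two molecules: aminoborane, with two hydrogens each on B5 and N7, and an alcohol, with O6 as the hydroxyl oxygen on C2. In both members, two bonds are new on the right-hand side, H7-O6 and H5-C2. Two bonds are gone, H7-N7 and B5-H5. C2-O6 drops to a single bond. The changed group stands on the carbon next to C2, in the aldehyde on the left-hand side and in the alcohol on the right-hand side. That one carbon stands between the group and C2, and it is an atom whose bonds stay as drawn.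

Reactants and products keep their gas-phase structures, and the solvent model is applied to these in a single-point calculation; lower means further towards the negative; at 1.0 kcal/mol or less apart, two reaction energies are too close to call; either member's reaction energy is a difference between the separate, relaxed molecules of the two sides: right-hand side less left-hand side; the level B3LYP-D3(BJ)/def2-SVP and electronic energy are common to the four reaction energies.

In the gas phase, -25.1 kcal/mol is computed as the reaction energy of the ethoxy member, -23.9 kcal/mol as that of the 2-furyl member, so that the ethoxy member lies 1.2 kcal/mol lower.

In a conductor-like polarizable continuum model of acetonitrile the ethoxy member shows a reaction energy of -13.9 kcal/mol, the 2-furyl member one of -12.6 kcal/mol: the ethoxy member is lower in reaction energy by 1.3 kcal/mol.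

The difference, the 2-furyl member's reaction energy less the ethoxy member's, is what a formal exchange would cost or give: the 2-furyl member's reaction forwards together with the ethoxy member's backwards.

Putting the conductor-like model of acetonitrile in place of the gas phase shifts the ethoxy member's reaction energy by +11.2 kcal/mol and the 2-furyl member's by +11.3 kcal/mol; that takes the difference from +1.2 kcal/mol to +1.3 kcal/mol: a change of 0.1 kcal/mol.

From 249 reactions of this class 271 pairs were formed and counted: a reaction energy shifts by 10.4 kcal/mol in the median, a difference by 0.6 kcal/mol (sizes only); eight in ten differences change by 1.3 kcal/mol at most; 198 pairs can be ranked in the gas phase, and in the conductor-like model of acetonitrile the ranking is unchanged in 183, reversed in 1 and lost, as too close, in 14; this pair is part of that count.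

For a pair of the class that was not counted, take the difference in the conductor-like model of acetonitrile to be its value in the gas phase: within 1.3 kcal/mol of that value eight times out of ten; in 183 of the 198 ranked pairs the lower member stays the same; for a single reaction energy the median shift is 10.4 kcal/mol, two times the difference's 0.6 kcal/mol or more; agreement between the two settings is counted; the accuracy of the continuum model is a separate matter.

In this pair the difference changes by 0.1 kcal/mol, within the rule's 1.3 kcal/mol; the ranking is the same both times: the ethoxy member lies lower in the gas phase and in the conductor-like model of acetonitrile.

How often such an estimate holds was counted on some computed cases of the class; for further cases it may hold less often.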